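Student: When someone quotes "the barrier" for this hydrogen shift, which number do they mean?

Tutor: Several numbers belong to this one saddle point, so let us begin with what it connects: `Clc1cccc([C:6]#[N+:10][CH-:4][C:8]2=[C:2]([CH3:5])CCC2)c1>>Clc1cccc(/[CH:6]=[N:10]/[CH:4]=[C:8]2/CCC[C:2]2=[CH2:5])c1`. On the left, C6 carries a benzene ring with a chlorine atom in the meta position, and C6 is triply bonded to N10, which bears a positive formal charge. N10 is joined to C4, which bears the negative formal charge and one hydrogen. C4 is attached to C8, and C8 is double bonded to C2. Both C8 and C2 belong to one carbocycle. That ring has five members as drawn. C2 also holds the methyl carbon C5, and H5 is one of the hydrogens on C5.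

Now compare the two sides. H5-C6 forms and H5-C5 breaks. C5-C2 rises to a double bond, C8-C4 rises to a double bond, C6-N10 drops to a double bond, and C2-C8 drops to a single bond. The step drawn here, read from left to right, is a [1,6] shift of hydrogen from a methyl group, cis to the dipole on the far carbon of the vinyl group, to the nitrile carbon of a C-vinyl nitrile ylide, giving a 2-azatriene.

Three questions are open. How high is the saddle point of this shift? How does that height respond when the geometries stay and the level of the energy changes? What happens to it in a continuum solvent?

To give any height, we need a convention: the level is ωB97M-V/def2-TZVP//B3LYP-D3(BJ)/def2-SVP in the gas phase, the energies are given in electronic energy and a barrier is counted from the reactant at its lowest located minimum, unless something else is named. On that footing, the shift faces a 17.7 kcal/mol barrier at ωB97M-V/def2-TZVP//B3LYP-D3(BJ)/def2-SVP in the gas phase, in electronic energy, above the reactant at its lowest located minimum.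

Next, hold the structures in place and change the level. On the geometries optimised at B3LYP-D3(BJ)/def2-SVP, the saddle point's and those of the minima on both sides, the barrier in electronic energy above the reactant at its lowest located minimum in the gas phase comes to 14.3 kcal/mol at B3LYP-D3(BJ)/def2-SVP, 14.6 kcal/mol at B3LYP-D3(BJ)/6-31G(d), 18.6 kcal/mol at M06-2X/def2-TZVP, 12.9 kcal/mol at PBE0-D3(BJ)/def2-SVP and 17.7 kcal/mol at ωB97M-V/def2-TZVP. Now take the level of the geometries as the reference and compare three of the others with it. Going from B3LYP-D3(BJ)/def2-SVP to B3LYP-D3(BJ)/6-31G(d)//B3LYP-D3(BJ)/def2-SVP, in electronic energy in the gas phase, moves the barrier, counted from the reactant at its lowest located minimum, by 0.3 kcal/mol: the two values count as about the same. For the next comparison, going from B3LYP-D3(BJ)/def2-SVP to M06-2X/def2-TZVP//B3LYP-D3(BJ)/def2-SVP, in electronic energy in the gas phase, raises the barrier, counted from the reactant at its lowest located minimum, by 4.3 kcal/mol. In the third, going from B3LYP-D3(BJ)/def2-SVP to PBE0-D3(BJ)/def2-SVP//B3LYP-D3(BJ)/def2-SVP, in electronic energy in the gas phase, lowers the barrier, counted from the reactant at its lowest located minimum, by 1.4 kcal/mol.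

Last come the continuum solvent models, two for each of two solvents. With the first model of the first solvent, the barrier, counted from the reactant at its lowest located minimum, rises by 1.1 kcal/mol on the way from the gas phase into a conductor-like polarizable continuum model of acetonitrile, at B3LYP-D3(BJ)/def2-SVP, in electronic energy. In the other model of that solvent, the barrier, counted from the reactant at its lowest located minimum, rises by 1.8 kcal/mol on the way from the gas phase into the SMD (solvation model based on density) continuum model of acetonitrile, at B3LYP-D3(BJ)/def2-SVP, in electronic energy. Turning to the second solvent, the barrier, counted from the reactant at its lowest located minimum, moves by 0.6 kcal/mol on the way from the gas phase into a conductor-like polarizable continuum model of toluene, at B3LYP-D3(BJ)/def2-SVP, in electronic energy: the two values count as about the same. With its other model, the barrier, counted from the reactant at its lowest located minimum, rises by 1.2 kcal/mol on the way from the gas phase into the SMD (solvation model based on density) continuum model of toluene, at B3LYP-D3(BJ)/def2-SVP, in electronic energy.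

Where does the path lead? It ends at the product `[CH2:5]=[C:2]1CCC/[C:8]1=[CH:4]/[N:10]=[CH:6]/c1cccc(Cl)c1`, with the former H5 on C6. The step has a -18.3 kcal/mol reaction energy at B3LYP-D3(BJ)/def2-SVP in the gas phase, in electronic energy, between the minima at the two ends of the path. The same step has a -23.3 kcal/mol reaction energy at ωB97M-V/def2-TZVP//B3LYP-D3(BJ)/def2-SVP in the gas phase, in electronic energy, between the minima at the two ends of the path.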